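The forecaster's first thought on seeing `[H]/N=C(\N)[C:8](=O)[CH2:9][CH2:3][CH3:5]` was that a four-centre swap of sigma bonds should cost a great deal. I want to go through this slowly, so I read the structures myself before going on with that reasoning.

The reactant has a propyl chain on the acyl carbon C8. C8 is bonded to C9, C9 to C3, C3 to the methyl carbon C5. On the product side I see `[CH2:9]=[CH2:3]` and `[H]/N=C(\N)[C:8](=O)[CH3:5]`. In the second product the methyl carbon sits directly on C8. So C5-C8 forms. C9-C8 breaks. C3-C5 breaks. C9-C3 rises to a double bond. The amidine group and the carbonyl oxygen are drawn the same on both sides. The reacting atoms are C8, C9, C3 and C5, and at the transition state they form a ring of four atoms.

Now the rest of the forecast. The forecaster reasoned that orbital overlap in such a four-centre exchange would be unfavourable. It reasoned that the migrating methyl carbon would have to bond through a distorted, almost five-coordinate arrangement. Both points should push the barrier very high, in the forecaster's view. The forecaster thought the acyl carbon would help somewhat. It argued that the carbonyl pi system and the neighbouring amidine could stabilise radical or cationic character at C8 as C9-C8 stretches. The guessed barrier should therefore sit slightly below that of a plain alkane case, the forecaster concluded.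

On geometry, the forecaster expected C9-C8 to be strongly stretched at the transition state. It pictured the methyl group sitting between C3 and C8, and it expected the C5-C8 distance to be still long. The forecaster judged that one strongly stretched breaking bond and one incomplete forming bond would make the overall position central.

That is the forecast. I turn to the calculation.

The saddle point and the energies are the RGD1 data set's: electronic energies at B3LYP-D3/TZVP in the gas phase, each side as the set optimised it, each molecule on its own. The set assigned the saddle point to this reaction with a trained classifier and reports no path followed from it at a DFT level. Bond orders (Wiberg, IAO basis) and IAO charges are ours, at B3LYP-D3(BJ)/def2-SVP on the set's geometries.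

I take the forming bond to begin with. The optimised saddle point has C5-C8 measuring 1.88 Å at the transition state. The forecast of 2.20 Å for C5-C8 came out 0.32 Å too long.

Next the bond between the acyl carbon and the chain. Here I find C9-C8 measuring 1.66 Å. On this distance: the forecast of 2.20 Å for C9-C8 came out 0.54 Å too long.

The third distance is the one from which the methyl group departs. The geometry shows C3-C5 measuring 2.27 Å. Setting the two breaking bonds side by side: C3-C5 at the transition state, 2.27 Å, is longer than C9-C8, 1.66 Å.

Lengths are one measure. Bond orders are the other. For the two breaking bonds, the bond order of C9-C8 at the transition state, 0.72, is larger than that of C3-C5, 0.27. The forming bond carries a C5-C8 bond order of 0.58 at the transition state. The future alkene unit has a C9-C3 bond order of 1.20.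

How far has each bond come? I go bond by bond. C5-C8 has made 57% of its change in bond order. C9-C8 has made 28% of its change in bond order. C3-C5 has made 74% of its change in bond order. Two comparisons are available to me. At the transition state, C5-C8 is further along than C9-C8. At the transition state, C3-C5 is further along than C9-C8. Then the mean: on average the three forming and breaking bonds stand at 53% of their change in bond order at the transition state. As for where the saddle point stands between the two sides, the blind forecast that the transition state would be central holds: the transition state is central.

Now the energies. I begin with the balance between the two sides, which is a reaction energy of 21.9 kcal/mol. For the back reaction, ethene inserting into the acyl-methyl bond, there is a reverse barrier above the separate products that comes to 68.5 kcal/mol. The forward direction is the one I was asked about, and it has a barrier above the reactant that comes to 90.4 kcal/mol. The blind forecast of 100.0 kcal/mol for the barrier came out 9.6 kcal/mol too high.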